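`CO/[CH:4]=[CH:2]/[CH:6]=[CH:9]/C.FC(F)[CH:1]=[O:7]`

A methoxy group sits on C4 and a methyl group on C9, the two ends of the four-carbon chain in `CO/[CH:4]=[CH:2]/[CH:6]=[CH:9]/C`, with C2 and C6 between them. Its partner `FC(F)[CH:1]=[O:7]` carries a difluoromethyl group on C1, the carbon of the double bond to O7. The whole step as drawn is `CO/[CH:4]=[CH:2]/[CH:6]=[CH:9]/C.FC(F)[CH:1]=[O:7]>>CO[C@H:4]1[CH:2]=[CH:6][C@@H:9](C)[O:7][C@H:1]1C(F)F`. As drawn, from left to right, this step is a hetero-Diels-Alder reaction of a diene with a heterodienophile.

Which bonds change on the way to the product? Two bonds form, C4-C1 and C9-O7. C1-O7 drops to a single bond, C4-C2 drops to a single bond and C6-C9 drops to a single bond, while C2-C6 rises to a double bond. The product is a six-membered ring holding O7, with the methoxy group on C4, the difluoromethyl group on the neighbouring C1 and the methyl group on C9, the other neighbour of O7.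

What shape does the saddle point take? Its reacting atoms form a ring of six atoms, and the arrangement is endo, taken on the difluoromethyl group. The saddle point and the minima on both sides were optimised at B3LYP-D3(BJ)/def2-SVP in the gas phase; every other level is a single point on those geometries.

What does a change of level do to the barrier of this one saddle point? Unless the sentence names something else, read every energy as electronic energy at B3LYP-D3(BJ)/def2-SVP in the gas phase and every barrier as measured from the separated molecules. Take first the level that shares its basis set with the geometry's own. With B3LYP-D3(BJ)/def2-SVP as the reference, PBE0-D3(BJ)/def2-SVP//B3LYP-D3(BJ)/def2-SVP gives a barrier, counted from the separated molecules, that is 1.6 kcal/mol lower, in electronic energy in the gas phase. The remaining level differs in both its functional and its basis set. With B3LYP-D3(BJ)/def2-SVP as the reference, ωB97X-D/6-311+G(d,p)//B3LYP-D3(BJ)/def2-SVP gives a barrier, counted from the separated molecules, that is 7.2 kcal/mol higher, in electronic energy in the gas phase.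

How high, then, is the barrier itself at each of these levels? The calculation gives a barrier of 13.4 kcal/mol at B3LYP-D3(BJ)/def2-SVP in the gas phase, in electronic energy, above the separated molecules. Next comes a barrier of 11.8 kcal/mol at PBE0-D3(BJ)/def2-SVP//B3LYP-D3(BJ)/def2-SVP in the gas phase, in electronic energy, above the separated molecules. The remaining level yields a barrier of 20.6 kcal/mol at ωB97X-D/6-311+G(d,p)//B3LYP-D3(BJ)/def2-SVP in the gas phase, in electronic energy, above the separated molecules.

What energy separates the two sides of the step, level by level? Closing the ring comes with a reaction energy of -27.5 kcal/mol at B3LYP-D3(BJ)/def2-SVP in the gas phase, in electronic energy, between the separate, relaxed molecules of the two sides. Next stands a reaction energy of -35.1 kcal/mol at PBE0-D3(BJ)/def2-SVP//B3LYP-D3(BJ)/def2-SVP in the gas phase, in electronic energy, between the separate, relaxed molecules of the two sides. The third level has a reaction energy of -28.2 kcal/mol at ωB97X-D/6-311+G(d,p)//B3LYP-D3(BJ)/def2-SVP in the gas phase, in electronic energy, between the separate, relaxed molecules of the two sides.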